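In `CC/[CH:7]=[CH:1]\[CH2:5][O:8][C:4]#[N:2]` an ethyl group sits on C7, and C7 is joined by a double bond to C1. C1 is bonded to the methylene carbon C5. C5 carries O8, and O8 carries the cyano group of C4 and N2. The product as drawn is `CC[C@H:7]([CH:1]=[CH2:5])[N:2]=[C:4]=[O:8]`, with the ethyl group still on C7 and a vinyl group beside it.

What has to change? N2-C7 forms and O8-C5 breaks. C4-O8 rises to a double bond, C5-C1 rises to a double bond, C4-N2 drops to a double bond, and C1-C7 drops to a single bond. At the transition state the reacting atoms form a ring of six atoms. As drawn, from left to right, this step is a [3,3]-sigmatropic rearrangement of an allylic cyanate or thiocyanate to an isocyanate or isothiocyanate.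

How hard should the shift be? The forecaster reasoned that the carbon-oxygen bond of an allylic cyanate should be weak. It reasoned that the nitrogen end of the cyano group should be a good partner for the allylic carbon. The forecaster expected both features to ease the shift.

And which side of the step should lie lower? The forecaster judged the cyanate to be the less stable isomer. It reasoned that a stronger carbon-nitrogen single bond would replace the weak carbon-oxygen single bond. It argued that the gain from the isocyanate group would outweigh the small cost of exchanging an internal alkene for a terminal one.

How high is the climb in the calculation? The setting, unless another is named: electronic energy, ωB97M-V/def2-TZVP//B3LYP-D3(BJ)/def2-SVP, the gas phase, with a barrier measured from the reactant at its lowest located minimum. The saddle point comes out with a 19.1 kcal/mol barrier at ωB97M-V/def2-TZVP//B3LYP-D3(BJ)/def2-SVP in the gas phase, in electronic energy, above the reactant at its lowest located minimum. The blind forecast of 21.0 kcal/mol for the barrier in electronic energy above the reactant at its lowest located minimum at ωB97M-V/def2-TZVP//B3LYP-D3(BJ)/def2-SVP in the gas phase proved 1.9 kcal/mol too high, which counts as a hit.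

From where else can the count start? The path has its own minimum at the reactant end. From it, the same saddle point carries an 18.5 kcal/mol barrier at ωB97M-V/def2-TZVP//B3LYP-D3(BJ)/def2-SVP in the gas phase, in electronic energy, above the minimum at the reactant end of the path.

What do other levels make of the same geometries? With the saddle point and the minima on both sides kept as optimised at B3LYP-D3(BJ)/def2-SVP, the barrier in electronic energy above the reactant at its lowest located minimum in the gas phase comes to 15.6 kcal/mol at B3LYP-D3(BJ)/def2-SVP, 13.0 kcal/mol at B3LYP-D3(BJ)/def2-TZVP, 18.8 kcal/mol at ωB97X-D/6-311+G(d,p) and 19.1 kcal/mol at ωB97M-V/def2-TZVP. One shift starts from the geometry's own level: going from B3LYP-D3(BJ)/def2-SVP to B3LYP-D3(BJ)/def2-TZVP//B3LYP-D3(BJ)/def2-SVP, in electronic energy in the gas phase, lowers the barrier, counted from the reactant at its lowest located minimum, by 2.6 kcal/mol. From that same level, going from B3LYP-D3(BJ)/def2-SVP to ωB97X-D/6-311+G(d,p)//B3LYP-D3(BJ)/def2-SVP, in electronic energy in the gas phase, raises the barrier, counted from the reactant at its lowest located minimum, by 3.2 kcal/mol.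

Where does the step lead? The step shows a reaction energy of -28.8 kcal/mol at B3LYP-D3(BJ)/def2-SVP in the gas phase, in electronic energy, between the minima at the two ends of the path. The calculation also has a reaction energy of -25.5 kcal/mol at ωB97M-V/def2-TZVP//B3LYP-D3(BJ)/def2-SVP in the gas phase, in electronic energy, between the minima at the two ends of the path. It ends with a reaction energy of -26.8 kcal/mol at ωB97M-V/def2-TZVP//B3LYP-D3(BJ)/def2-SVP in the gas phase, in electronic energy, between the reactant and the product, each at its lowest located minimum. The blind forecast of -21.0 kcal/mol for the reaction energy in electronic energy between the reactant and the product, each at its lowest located minimum at ωB97M-V/def2-TZVP//B3LYP-D3(BJ)/def2-SVP in the gas phase proved 5.8 kcal/mol too high.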